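`[CH2:7]=[S+:6][O-:1].c1coc(C[C:8]#[CH:4])n1`

Five reacting atoms, C7, S6, O1, C4 and C8, make up the ring of the transition state in the step `[CH2:7]=[S+:6][O-:1].c1coc(C[C:8]#[CH:4])n1>>c1coc(C[C:8]2=[CH:4][O:1][S:6][CH2:7]2)n1`. Three of these atoms come from `[CH2:7]=[S+:6][O-:1]`: the methylene carbon C7, the sulfur S6 and the oxygen O1, chained C7 to S6 to O1, with a formal positive charge on S6 and a formal negative charge on O1. As drawn, a double bond joins C7 to S6 and a single bond joins S6 to O1. The other two atoms come from `[CH:4]#[C:8]Cc1ncco1`, in which C4 and C8 are the carbons of the triple bond. C4 carries the terminal hydrogen, and C8 carries a methylene link to the five-membered ring with its nitrogen and oxygen atoms. The two ends of the three-atom chain meet the two ends of the triple bond: C7 becomes bonded to C8 and O1 to C4, so two bonds form, C7-C8 and O1-C4. The drawn product is `[CH:4]1=[C:8](Cc2ncco2)[CH2:7][S:6][O:1]1`, with a five-membered ring of C8, C4, O1, S6 and C7. In this ring C8-C4 is a double bond, C7-S6 has dropped to a single bond, and the formal charges on S6 and O1 are gone. The methylene link stays on C8, and C4 keeps its hydrogen.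

As drawn, from left to right, this step is a 1,3-dipolar cycloaddition of a sulfine (a thiocarbonyl oxide) to an alkyne.

The account now runs along the path from the reactant end. What follows is electronic energy at B3LYP-D3(BJ)/def2-SVP in the gas phase, with each barrier counted from the complex of the two partners, wherever nothing else is named. By bond order is meant the Wiberg bond order in the IAO basis, by charge the IAO charge.

For the pairs C7 with C8 and O1 with C4, at 2% of the stretch of the path in which the bonds change, the electronic energy at B3LYP-D3(BJ)/def2-SVP in the gas phase is 9.0 kcal/mol above the complex of the two partners, with C7-C8 at 2.65 Å (bond order 0.06), O1-C4 at 2.47 Å (0.07). Where does the transition state lie? The transition state is reached at 36% of the stretch of the path in which the bonds change. How high does it stand? The climb comes to a 19.0 kcal/mol barrier at B3LYP-D3(BJ)/def2-SVP in the gas phase, in electronic energy, above the complex of the two partners. Beside this barrier stands a 27.2 kcal/mol barrier at ωB97M-V/def2-TZVP//B3LYP-D3(BJ)/def2-SVP in the gas phase, in electronic energy, above the complex of the two partners. How far have the two forming bonds come at the transition state? At the transition state the two forming bonds stand, on average, at 31% of their change in bond order; under 40% counts as early and over 60% as late, so it is early; the per cent of the stretch measures something else, the place on the way. Along the path the bonds change in one stage.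

Past the transition state, the atoms to look at are again C7 with C8 and O1 with C4: at 74% of the stretch of the path in which the bonds change, the electronic energy at B3LYP-D3(BJ)/def2-SVP in the gas phase is 12.3 kcal/mol below the complex of the two partners, with C7-C8 at 1.73 Å (bond order 0.88), O1-C4 at 1.79 Å (0.80). From the point at 74% of that stretch the energy has 47.2 kcal/mol yet to fall to the minimum at the product end of the path. The step has a reaction energy of -59.5 kcal/mol at B3LYP-D3(BJ)/def2-SVP in the gas phase, in electronic energy, between the minima at the two ends of the path. Oxidised sulfur needs a larger basis than def2-SVP. This step's reaction energy is better taken from ωB97M-V/def2-TZVP, which on the same geometries gives -48.1 kcal/mol.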